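`CCC(=O)N1CC[C:3](=[O+:2][O-:7])[CH2:6]C1`

What does it take to move H6 from C6 onto O7? Take the drawn step and read it with me: `CCC(=O)N1CC[C:3](=[O+:2][O-:7])[CH2:6]C1>>CCC(=O)N1CC[C:3]([O:2][OH:7])=[CH:6]C1`. The step drawn here, read from left to right, is a 1,4-shift of a hydrogen from the syn alkyl group of a carbonyl oxide to its end oxygen.

What do you see on the left? The ring has six members and carries a propanoyl group on its nitrogen. C3 is a ring carbon, double-bonded to O2, and O2 is bonded to O7. O2 bears a formal positive charge and O7 a formal negative one. C6, the ring neighbour of C3, carries H6.

Now compare the right side. H6-C6 breaks and H6-O7 forms. C6-C3 rises to a double bond, and C3-O2 drops to a single bond. The ring and the propanoyl group stay as drawn.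

So you have some questions to put. How long are the two bonds to H6 at the saddle point? How far has each come? What does the crossing cost, and where does the step end?

Begin with the end points: you start at an H6-C6 distance of 1.11 Å at the reactant end of the path and finish at an H6-O7 distance of 0.97 Å at the product end of the path. Between them, the optimised saddle point has a single imaginary frequency of 1515i cm-1 and lengths of 1.39 Å for H6-O7 and 1.33 Å for H6-C6 at the transition state.

How far along is that? The charges are IAO charges and the bond orders are of Wiberg's kind, in the IAO basis, at B3LYP-D3(BJ)/def2-SVP. H6-O7 has made 40% of its change in bond order at the transition state, and H6-C6 has made 43% of its change in bond order. At the transition state, H6-C6 and H6-O7 are about equally far along. This is a central transition state, and along the path the bonds change in one stage.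

What about the heavy atoms around C3? There you find C6-C3 with a bond order of 1.30 at the transition state, next to C3-O2 with a bond order of 1.33.

And what charge does the travelling hydrogen carry? The calculation has H6 with a charge of 0.15 e at the reactant end of the path and H6 with a charge of 0.24 e at the transition state.

Now for the cost of the crossing. Unless something else is named, barriers are counted from the minimum at the reactant end of the path and given in electronic energy, in the gas phase, at M06-2X/def2-TZVP//B3LYP-D3(BJ)/def2-SVP. For this step the calculation gives a 15.7 kcal/mol barrier at M06-2X/def2-TZVP//B3LYP-D3(BJ)/def2-SVP in the gas phase, in electronic energy, above the minimum at the reactant end of the path.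

And where do you land, with the new ring double bond and the oxygen-oxygen chain capped by H6? The step closes with a reaction energy of -22.9 kcal/mol at M06-2X/def2-TZVP//B3LYP-D3(BJ)/def2-SVP in the gas phase, in electronic energy, between the minima at the two ends of the path.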